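Student: The bonds to make and break in `C[CH:6]([N:2]=O)[CH:3](N)[CH3:4]>>C/[CH:6]=[CH:3]/N.O=[N:2][CH3:4]` are C4-N2, which forms, and C3-C4 and C6-N2, which break: what do I allow for on the barrier of a next step of this kind?

Tutor: In this step a carbon-nitrogen bond forms, a carbon-carbon bond breaks, a carbon-nitrogen bond breaks and a carbon-carbon single bond becomes a double bond; the steps of its class, steps that start from one molecule, taken from two public data sets and computed anew, all share this pattern of bonds between the same elements. Membership goes by the changing bonds and by which of them share an atom, not by what else the molecule bears; the largest member has 10 non-hydrogen atoms.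

Let us go through the drawing patiently. The reactant `[CH3:4][CH:3](N)[CH:6](C)[N:2]=O` is one open-chain molecule with four carbons in a row: an unlabelled methyl carbon, then C6, then C3, then the methyl carbon C4. C6 bears that unlabelled methyl group, one hydrogen and the nitroso group, which is attached through N2. C3 bears an amino group and one hydrogen, as well as the methyl carbon C4. N2 has a double bond to its oxygen and a single bond to C6. No ring is drawn in this molecule.

In this step the methyl carbon C4 changes partner, from C3 to N2. At the saddle point C3, C4, N2 and C6 form a ring of four atoms. C6-C3 rises to a double bond. Two molecules come out. One is `C/[CH:6]=[CH:3]/N`, whose new double bond joins C6, now bearing its methyl group and one hydrogen, to C3, now bearing its amino group and one hydrogen, with the two groups drawn trans. The other is `[CH3:4][N:2]=O`, in which N2 now bears C4 and its oxygen.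

The geometries come from B3LYP-D3(BJ)/def2-SVP; the barriers, electronic energies in the gas phase, count from the minimum at the reactant end of the path. This step's barrier is 56.3 kcal/mol at B3LYP-D3(BJ)/def2-SVP and 66.4 kcal/mol at ωB97M-V/def2-TZVP: it moves by +10.1 kcal/mol. Among the 419 steps of its class computed alike the median move is +3.8 kcal/mol; between +0.7 kcal/mol and +7.7 kcal/mol lie eight of ten: this step lies over the upper end of that span. The class moves by +3.8 kcal/mol in the median, by less than its allowance; on a single step the median may help or not; for a next step computed alike expect the barrier at ωB97M-V/def2-TZVP within 3.9 kcal/mol of its barrier at B3LYP-D3(BJ)/def2-SVP plus the class's median: eight of ten or more of the counted steps lay inside. With nothing added this step's barriers at B3LYP-D3(BJ)/def2-SVP and at ωB97M-V/def2-TZVP lie 10.1 kcal/mol apart; the class's median added gives a sum of 60.1 kcal/mol, 6.3 kcal/mol away: outside the allowance. This step is itself among the 419 steps counted.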